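How high is the barrier of the step `CC[C@@H:2]([CH2:1]C1OCCO1)[O:5][C:3](SC)=[S:7]>>CC/[CH:2]=[CH:1]/C1OCCO1.CS[C:3](=[O:5])[SH:7]`, and what reaction energy comes with it, at each of five levels of theory?

The ring of atoms in which the bonds change has six members at the saddle point: C1, C2, O5, C3, S7 and H1. In the drawn reactant, H1 is bonded to C1, O5 links C2 to C3, and S7 is doubly bonded to C3. On the way to the two products, H1-S7 forms, H1-C1 breaks and C2-O5 breaks. C1-C2 rises to a double bond, O5-C3 rises to a double bond, and C3-S7 drops to a single bond. The step drawn here, read from left to right, is a Chugaev elimination.

The saddle point and the minima on both sides were optimised at B3LYP-D3(BJ)/def2-SVP, and every other level here is a single point on those geometries. What barrier does the level of the optimisation give, and what do the other levels give for the same structures?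

Unless the sentence names something else, read every energy as electronic energy at B3LYP-D3(BJ)/def2-SVP in the gas phase and every barrier as measured from the reactant at its lowest located minimum. The calculation finds a 32.6 kcal/mol barrier at B3LYP-D3(BJ)/def2-SVP in the gas phase, in electronic energy, above the reactant at its lowest located minimum. For the two sides of the step it finds a reaction energy of 19.0 kcal/mol at B3LYP-D3(BJ)/def2-SVP in the gas phase, in electronic energy, between the separate, relaxed molecules of the two sides.

Now the basis set changes and the functional stays, at B3LYP-D3(BJ)/def2-TZVP. On the same geometries the step has a 31.2 kcal/mol barrier at B3LYP-D3(BJ)/def2-TZVP//B3LYP-D3(BJ)/def2-SVP in the gas phase, in electronic energy, above the reactant at its lowest located minimum. Going from B3LYP-D3(BJ)/def2-SVP to B3LYP-D3(BJ)/def2-TZVP//B3LYP-D3(BJ)/def2-SVP, in electronic energy in the gas phase, lowers the barrier, counted from the reactant at its lowest located minimum, by 1.4 kcal/mol. For the two sides the calculation yields a reaction energy of 11.6 kcal/mol at B3LYP-D3(BJ)/def2-TZVP//B3LYP-D3(BJ)/def2-SVP in the gas phase, in electronic energy, between the separate, relaxed molecules of the two sides.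

With ωB97X-D/def2-SVP, the basis set is that of the optimisation and the functional is another one. Which barrier comes out there? The answer is a 39.1 kcal/mol barrier at ωB97X-D/def2-SVP//B3LYP-D3(BJ)/def2-SVP in the gas phase, in electronic energy, above the reactant at its lowest located minimum. Going from B3LYP-D3(BJ)/def2-SVP to ωB97X-D/def2-SVP//B3LYP-D3(BJ)/def2-SVP, in electronic energy in the gas phase, raises the barrier, counted from the reactant at its lowest located minimum, by 6.5 kcal/mol. The two sides of the step stand apart by a reaction energy of 20.1 kcal/mol at ωB97X-D/def2-SVP//B3LYP-D3(BJ)/def2-SVP in the gas phase, in electronic energy, between the separate, relaxed molecules of the two sides.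

That second functional also appears with another basis set, at ωB97X-D/6-311+G(d,p). On those geometries the step has a 37.0 kcal/mol barrier at ωB97X-D/6-311+G(d,p)//B3LYP-D3(BJ)/def2-SVP in the gas phase, in electronic energy, above the reactant at its lowest located minimum. Going from B3LYP-D3(BJ)/def2-SVP to ωB97X-D/6-311+G(d,p)//B3LYP-D3(BJ)/def2-SVP, in electronic energy in the gas phase, raises the barrier, counted from the reactant at its lowest located minimum, by 4.4 kcal/mol. For the two sides the calculation returns a reaction energy of 15.5 kcal/mol at ωB97X-D/6-311+G(d,p)//B3LYP-D3(BJ)/def2-SVP in the gas phase, in electronic energy, between the separate, relaxed molecules of the two sides.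

The final level, ωB97M-V/def2-TZVP, brings a third functional. What does it give for the two sides? It gives a reaction energy of 15.6 kcal/mol at ωB97M-V/def2-TZVP//B3LYP-D3(BJ)/def2-SVP in the gas phase, in electronic energy, between the separate, relaxed molecules of the two sides. For the saddle point it gives a 39.2 kcal/mol barrier at ωB97M-V/def2-TZVP//B3LYP-D3(BJ)/def2-SVP in the gas phase, in electronic energy, above the reactant at its lowest located minimum. Going from B3LYP-D3(BJ)/def2-SVP to ωB97M-V/def2-TZVP//B3LYP-D3(BJ)/def2-SVP, in electronic energy in the gas phase, raises the barrier, counted from the reactant at its lowest located minimum, by 6.6 kcal/mol.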